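Student: How high is the barrier when `C[CH:2]([N:5]=O)[CH:8](O)[CH2:4]O` falls apart into `C/C=C/O` and `O=NCO`, and what does the transition state look like?

Tutor: Let us begin where a forecaster began who had only the drawn structures to go on. The forecaster thought at once of a four-centre exchange. The forecaster reasoned that such an exchange is poorly matched in orbital symmetry, so the barrier should be large. It reasoned further that the more comfortable geometry of a wider cyclic array would be out of reach for these atoms. The substituents were then expected to trim the cost. The hydroxyl group on C8 should stabilise positive character developing there as the bond to C4 loosens. The lone pair on the nitroso nitrogen could begin to bind C4 while the nitrogen is still attached to C2. The hydroxyl group on C4 and the methyl group on C2 were expected to help a little as well. The forecaster concluded that the barrier would stay large all the same.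

On geometry, the forecaster pictured both breaking bonds as substantially stretched but not severed. The forecaster judged the carbon-nitrogen bond the weaker of the two, with the nitroso group as a good leaving fragment. The carbon-carbon bond was thought to be the stronger one, and it was expected to break later. With the new bond to C4 only partly made, the forecaster expected a transition state roughly midway between the two ends.

Now read the structures yourself before any number comes in. In the labelled reactant `C[CH:2]([N:5]=O)[CH:8](O)[CH2:4]O`, C2 carries the methyl group and the nitroso nitrogen N5. Its neighbour C8 carries a hydroxyl group and is joined to C4, the hydroxymethyl carbon. C4-N5 forms, C8-C4 breaks and C2-N5 breaks. C2 and C8 stay joined and are drawn with a double bond in the enol product. The reacting atoms C2, N5, C4 and C8 make up a ring of four atoms at the transition state.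

Start with the carbon-carbon bond that has to go. The optimised structures show a C8-C4 distance of 1.53 Å at the reactant end of the path and a C8-C4 distance of 2.30 Å at the transition state. For this bond, the forecast of 2.20 Å for C8-C4 came out 0.10 Å too short, which counts as a hit. Turn next to the nitrogen's old attachment. Here the geometry has a C2-N5 distance of 1.49 Å at the reactant end of the path and a C2-N5 distance of 1.65 Å at the transition state. The forecast of 2.10 Å for C2-N5 came out 0.45 Å too long. The new contact stands at a C4-N5 distance of 2.00 Å, on its way to a C4-N5 distance of 1.49 Å at the product end of the path.

Lengths alone do not tell how much bonding remains, and for that we need bond orders. A word on definitions: the charges are IAO charges and the bond orders are of Wiberg's kind, in the IAO basis. In these terms, the bond order of C8-C4 at the transition state, 0.30, is smaller than that of C2-N5, 0.75. The saddle point also has a bond order of 0.45 for C4-N5 at the transition state and a bond order of 1.11 for C8-C2. Expressed as progress, C8-C4 has covered 69% of the way to its product bond order, while C2-N5 has covered 24% of the way to its product bond order. As for the new bond, C4-N5 has covered 46% of the way to its product bond order. Regarding the sequence of the two breaking bonds, along the path C2-N5 lags behind C8-C4. The forecaster's guess that the carbon-carbon bond would break later did not hold. The whole event is a single passage: the path runs in one stage. The motion across the top is characterised by a single imaginary frequency of 476i cm-1. Averaging over the ring, the three forming and breaking bonds have made 47% of their change in bond order on average at the transition state. On the question of where the saddle point lies, the blind forecast that the transition state would be central holds: the transition state is central.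

That leaves your question about height. The convention comes before the value: barriers are counted from the minimum at the reactant end of the path; unless something else is named they are given in electronic energy, in the gas phase, at B3LYP-D3(BJ)/def2-SVP. Between the two ends the calculation finds a reaction energy in electronic energy between the minima at the two ends of the path at B3LYP-D3(BJ)/def2-SVP in the gas phase that comes to 15.7 kcal/mol. The climb itself is a barrier in electronic energy above the minimum at the reactant end of the path at B3LYP-D3(BJ)/def2-SVP in the gas phase that comes to 56.1 kcal/mol. Against that value, the blind forecast of 65.0 kcal/mol for the barrier in electronic energy above the minimum at the reactant end of the path at B3LYP-D3(BJ)/def2-SVP in the gas phase came out 8.9 kcal/mol too high.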